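Let us start from what is drawn. In `C[C:1](=[CH2:7])/[C:2](C)=[N:4]/O>>C[C:1]1=[C:2](C)[N:4](O)[CH2:7]1` the chain runs C7, C1, C2, N4, with a methyl group on C1 and another on C2. C7 is a methylene end, N4 is the imine nitrogen, and the new bond C7-N4 closes a ring. In the product C1-C7 drops to a single bond, C2-C1 rises to a double bond, and C2-N4 drops to a single bond. The second reaction, `C/[N:4]=[C:2](\C)[C:1](C)=[CH2:7]>>C[N:4]1[CH2:7][C:1](C)=[C:2]1C`, has the same skeleton. The one thing we change is the group on N4: hydroxy in `C=C(C)/C(C)=N/O`, methyl in `C=C(C)/C(C)=N/C`. That group sits directly on an atom that takes up a new bond.

What would one say from the structures alone? The forecaster reasoned that the oxygen lone pairs conjugate with the carbon-nitrogen double bond of the open hydroxy reactant and stabilise it. It reasoned that this conjugation would be partly broken at the closing point, and that lone pairs on neighbouring nitrogen and oxygen would repel each other in the ring. The methyl group, in the forecaster's view, would have no such conjugation to give up. The forecaster thought that some donation from an outward-turning hydroxy group into the new bond could offset part of the penalty. It therefore expected the methyl member to close with the lower barrier, and it expected the gap to be small.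

Before any energy goes on the board: what follows is electronic energy at ωB97M-V/def2-TZVP on geometries from B3LYP-D3(BJ)/def2-SVP in the gas phase wherever nothing else is named, with each barrier counted from the minimum at the reactant end of the path. On the question of which member: the blind forecast that the methyl member would have the lower barrier does not hold: the barrier in electronic energy above the minimum at the reactant end of the path at ωB97M-V/def2-TZVP//B3LYP-D3(BJ)/def2-SVP in the gas phase for the hydroxy member, 41.8 kcal/mol, is lower than that for the methyl member, 45.0 kcal/mol. Stated as a difference, the barrier in electronic energy above the minimum at the reactant end of the path at ωB97M-V/def2-TZVP//B3LYP-D3(BJ)/def2-SVP in the gas phase of the hydroxy member lies 3.2 kcal/mol below that of the methyl member. The blind forecast of 3.0 kcal/mol for the gap by which the methyl member would lie below the other, both barriers taken in electronic energy above the minimum at the reactant end of the path at ωB97M-V/def2-TZVP//B3LYP-D3(BJ)/def2-SVP in the gas phase, came out 6.2 kcal/mol too large.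

Now we look at each transition state, where the reacting atoms form a ring of four atoms. A note on bookkeeping: the bond orders are of Wiberg's kind, in the IAO basis, at B3LYP-D3(BJ)/def2-SVP. The bond to ask about is C7-N4, the one that ends on the substituted nitrogen. In the calculation, the share of its change in bond order that C7-N4 has made at the transition state of the methyl member, 56%, and that at the transition state of the hydroxy member, 58%, are about the same. As for the place along the path, the transition state is central in both members.

Next, where does each step end? At the product side, the reaction energy in electronic energy between the minima at the two ends of the path at ωB97M-V/def2-TZVP//B3LYP-D3(BJ)/def2-SVP in the gas phase for the hydroxy member, 18.5 kcal/mol, is higher than that for the methyl member, 11.5 kcal/mol.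

We finish with the geometries' own level. There the hydroxy compound shows a barrier of 40.1 kcal/mol in electronic energy above the minimum at the reactant end of the path at B3LYP-D3(BJ)/def2-SVP in the gas phase for the hydroxy member. Its partner comes to a barrier of 43.2 kcal/mol in electronic energy above the minimum at the reactant end of the path at B3LYP-D3(BJ)/def2-SVP in the gas phase for the methyl member.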